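Start with what you can read straight off the drawing, the groups on and next to the reacting atoms: `O=[C:1]1[CH2:9][C@@H:3](c2ccccc2Cl)[O:7]1>>O=[C:1]=[CH2:9].Clc1ccccc1[CH:3]=[O:7]`. The step drawn here, read from left to right, is a [2+2] cycloreversion of a beta-lactone to a ketene and a carbonyl compound.

What do you have on the left? A single molecule, `O=[C:1]1[CH2:9][C@@H:3](c2ccccc2Cl)[O:7]1`, built on a four-membered ring of C1, C9, C3 and O7. C1 is the carbonyl carbon: it carries a doubly bonded oxygen outside the ring, and it is bonded to C9 and to the ring oxygen O7. C9 is a methylene group between C1 and C3, with two hydrogens and no other substituent. C3 is a stereocentre: it carries one hydrogen and an aryl group, and it is bonded to C9 and O7. That aryl group is a benzene ring with a chlorine in the ortho position, on the ring carbon right next to the one attached to C3. O7 has just its two ring bonds, one to C1 and one to C3.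

Which bonds have to change? Two ring bonds break, C9-C3 and O7-C1, and these two share no atom. Each of the other two ring bonds rises to a double bond: C9-C1 and C3-O7. No bond of the aryl ring changes.

What do you get? Two molecules and no four-membered ring. One is the ketene `[CH2:9]=[C:1]=O`, whose C1 now bears a double bond to C9 beside its double bond to oxygen. The other is the aldehyde `[O:7]=[CH:3]c1ccccc1Cl`, whose C3 now bears a double bond to O7 and is no longer a stereocentre.

The geometries come from B3LYP-D3(BJ)/def2-SVP; the barriers, electronic energies in the gas phase, count from the reactant at its lowest located minimum. Between B3LYP-D3(BJ)/def2-SVP and ωB97M-V/def2-TZVP this step's barrier moves by +7.4 kcal/mol: from 48.0 kcal/mol to 55.4 kcal/mol. For that change the class's median is +5.4 kcal/mol over 161 steps computed alike; eight of ten lie between +3.5 kcal/mol and +7.9 kcal/mol; this step lies inside that span. For a next step of this class computed alike: add the class's median to the barrier at B3LYP-D3(BJ)/def2-SVP and allow for 2.5 kcal/mol: so near the sum came to the barrier at ωB97M-V/def2-TZVP in eight of ten or more of these steps. Held against this step: the sum, 53.4 kcal/mol, lies 2.0 kcal/mol from the barrier at ωB97M-V/def2-TZVP, 55.4 kcal/mol: inside the allowance.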